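`C/[CH:4]=[CH:8]/[CH:3]=[CH:6]/C#N.N#C/[CH:7]=[CH:2]/Cl>>C[C@@H:4]1[CH:8]=[CH:3][C@H:6](C#N)[C@H:2](Cl)[C@H:7]1C#N`

`C/[CH:4]=[CH:8]/[CH:3]=[CH:6]/Cl.N#C/[CH:7]=[CH:2]/Cl>>C[C@@H:4]1[CH:8]=[CH:3][C@H:6](Cl)[C@H:2](Cl)[C@H:7]1C#N`

The two reactions drawn here belong to one class: read from left to right, each is a Diels-Alder reaction.

C6 bears a cyano group in the cyano member and a chloro group in the chloro member, and every other atom of the two drawings is the same. In each member the diene is a chain of four carbons, C4, C8, C3 and C6, with double bonds C4-C8 and C3-C6 and a methyl group on C4. The dienophile, identical in the two members, is an alkene with the double bond C7-C2, a cyano group on C7 and a chloro group on C2. In both reactions two new bonds form, C4-C7 and C6-C2, and no bond breaks outright. C4-C8, C3-C6 and C7-C2 each drops to a single bond, and C8-C3 rises to a double bond. The changed group stands directly on a reacting atom: C6 is an end of the diene and gains the new bond C6-C2. Each product is a cyclohexene, a ring of six carbons running C4, C8, C3, C6, C2, C7, with C8-C3 as its one double bond. Besides the methyl group, the product of the cyano member carries two cyano groups and one chloro group; that of the chloro member carries one cyano group and two chloro groups.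

Two barriers that lie 1.0 kcal/mol or less apart count as too close to call; all barriers here are electronic energies from one level, B3LYP-D3(BJ)/def2-SVP; for either member a barrier is the height above the separated molecules; each structure is the one optimised in the gas phase, with the solvent model added by a single-point calculation. For the cyano member the barrier in the gas phase is 15.2 kcal/mol, for the chloro member it is 12.9 kcal/mol: the two lie 2.3 kcal/mol apart, and the chloro member has the lower barrier. In a conductor-like polarizable continuum model of acetonitrile one finds a barrier of 15.7 kcal/mol for the cyano member and of 13.1 kcal/mol for the chloro member; the chloro member's is the lower by 2.6 kcal/mol. Between the gas phase and the conductor-like model of acetonitrile the two barriers move by +0.5 kcal/mol (the cyano member) and +0.2 kcal/mol (the chloro member): the gap (the chloro member's barrier less the cyano member's) goes from -2.3 kcal/mol to -2.6 kcal/mol and so moves by 0.3 kcal/mol. Among 3,459 counted pairs that 3,704 reactions of the class form, the same change of medium moves a barrier by 0.8 kcal/mol in the median and a pair's gap by 0.4 kcal/mol, sizes without sign; eight of ten gaps move by 1.0 kcal/mol or less; 2,014 of the pairs have a gap that is called in the gas phase: in the conductor-like model of acetonitrile the order is kept in 1,714 of these, turned round in 3 and too close to call in 297; the count takes in this pair too. As for a further pair of this class, take the gap in the gas phase as the estimate of the gap in the conductor-like model of acetonitrile, usually to within 1.0 kcal/mol; a barrier by itself moves by 0.8 kcal/mol in the median, at least twice as far as a gap (0.4 kcal/mol); how true the continuum model is lies outside these numbers. Here the gap moves by 0.3 kcal/mol, which is within the allowance of 1.0 kcal/mol; and the order stands: the lower barrier is the chloro member's in the gas phase and in the conductor-like model of acetonitrile.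

How often such an estimate holds was counted on some computed cases of the class; for further cases it may hold less often.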